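This case starts from what a forecaster had in hand: two structures, the bonds that change, the level, the medium and the question asked, and no number of the calculation. The step as drawn is `O=C1CC[N+:2](=[CH2:8])[N-:5]1.CO[C:3]#[CH:4]>>CO[C:3]1=[CH:4][N:5]2C(=O)CC[N:2]2[CH2:8]1`. As drawn, from left to right, this step is a 1,3-dipolar cycloaddition of an azomethine imine to an alkyne. Partner A is `[CH2:8]=[N+:2]1CCC(=O)[N-:5]1`, which bears N2, N5 and C8, and partner B is `[CH:4]#[C:3]OC`, which bears C3 and C4.

In the drawing, N2 bears the positive charge and the exocyclic methylene C8, and it is bonded to N5. N5 bears the negative charge and stands beside the ring carbonyl. In the other molecule, the methoxy group sits on C3 and C4 is the terminal carbon. C8-C3 and N5-C4 form, C8-N2 drops to a single bond, and C3-C4 becomes a double bond.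

The forecaster reasoned that C8 would be the electrophilic end of the dipole and N5 its nucleophilic end. It reasoned that the methoxy oxygen would push density onto C4 and leave C3 the electrophilic end of the alkyne. The forecaster judged the pairing of C8 with C3 and of N5 with C4 to be electronically mismatched. The forecaster concluded that the barrier would sit above that of a well-matched pairing of dipole and alkyne. It also thought that the reactive dipole and the acyl group on N5 would hold that barrier in check.

For C8-C3 the forecaster pictured good orbital overlap and C3 as the better acceptor for C8. It expected lone-pair repulsion between N5 and C4 to burden N5-C4. The forecaster reasoned that the linear alkyne would have to bend, and it expected both distances to lie in the range for alkyne partners. The forecaster argued that neither pairing would have a strong donor-acceptor bias. The forecaster concluded that the transition state would be central, neither early nor late.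

In what comes next, unless the sentence names something else, read every energy as electronic energy at ωB97M-V/def2-TZVP on geometries from B3LYP-D3(BJ)/def2-SVP in the gas phase and every barrier as measured from the complex of the two partners. In the calculation, the path runs in one stage, with a single imaginary frequency of 390i cm-1 at its saddle point. Of the two orbital pairings, the gap from the HOMO of partner A to the LUMO of partner B at B3LYP-D3(BJ)/def2-SVP, 7.6 eV, is larger than the gap from the HOMO of partner B to the LUMO of partner A at B3LYP-D3(BJ)/def2-SVP, 4.9 eV.

Bending the two partners into their saddle-point shapes has a price, and the 10.6 kcal/mol of electronic energy to distort partner A, the 10.0 kcal/mol of electronic energy to distort partner B and the electronic interaction energy of -14.8 kcal/mol between them add up to the barrier of 5.8 kcal/mol in electronic energy above the separated molecules at B3LYP-D3(BJ)/def2-SVP in the gas phase. The electronic distortion energy of partner A at B3LYP-D3(BJ)/def2-SVP in the gas phase, 10.6 kcal/mol, and that of partner B, 10.0 kcal/mol, are about the same. The calculation arrives at a 15.6 kcal/mol barrier in electronic energy above the complex of the two partners at ωB97M-V/def2-TZVP//B3LYP-D3(BJ)/def2-SVP in the gas phase. The blind forecast of 19.0 kcal/mol for the barrier in electronic energy above the complex of the two partners at ωB97M-V/def2-TZVP//B3LYP-D3(BJ)/def2-SVP in the gas phase came out 3.4 kcal/mol too high. The whole step carries a reaction energy that comes to -60.7 kcal/mol in electronic energy between the minima at the two ends of the path at ωB97M-V/def2-TZVP//B3LYP-D3(BJ)/def2-SVP in the gas phase.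

The geometry of the saddle point comes next. The optimised structure has C8-C3 measuring 2.16 Å at the transition state. The forecast of 2.25 Å for C8-C3 came out 0.09 Å too long, which counts as a hit. The other new bond appears as N5-C4 measuring 2.38 Å. The forecast of 2.38 Å for N5-C4 came out exactly right, which counts as a hit. For scale, the computed path ends with C8-C3 measuring 1.51 Å at the product end of the path and N5-C4 measuring 1.40 Å.

The charges are IAO charges and the bond orders are of Wiberg's kind, in the IAO basis, at B3LYP-D3(BJ)/def2-SVP. The saddle point has C8-C3 with a bond order of 0.32 at the transition state and N5-C4 with a bond order of 0.23. The two drawn multiple bonds show C8-N2 with a bond order of 1.40 and C3-C4 with a bond order of 2.42. C8-C3 has made 32% of its change in bond order, and N5-C4 has made 21% of its change in bond order. On average the two forming bonds stand at 27% of their change in bond order. The blind forecast that the transition state would be central does not hold: this is an early transition state.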